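The ring of atoms in which the bonds change takes in five atoms of `C[N:5]=[N+:1]=[N-:9].CC/[CH:2]=[CH:3]/C=O>>CC[C@H:2]1[N:5](C)[N:1]=[N:9][C@@H:3]1C=O`: N5, N1, N9, C3 and C2 at the saddle point. As drawn, from left to right, this step is a 1,3-dipolar cycloaddition of an azide to an alkene.

One molecule, `C[N:5]=[N+:1]=[N-:9]`, is methyl azide, a chain of three nitrogens. N5 bears the methyl group and is joined to N1 by a double bond. N1 is joined to N9, the other end of the chain, by a double bond as well. As drawn, N1 carries a formal positive charge and N9 a formal negative charge, while N5 has no formal charge.

The other molecule, `CC/[CH:2]=[CH:3]/C=O`, is an aldehyde with a carbon-carbon double bond between C2 and C3. C2 bears an ethyl group and one hydrogen. C3 bears the formyl group and one hydrogen. The ethyl and formyl groups are drawn trans across the double bond.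

Two bonds form, N5-C2 and N9-C3. Each end of the nitrogen chain thus takes one carbon of the alkene: N5 takes the carbon with the ethyl group, and N9 takes the carbon with the formyl group. N5-N1 drops to a single bond. C2-C3 drops to a single bond. The methyl, ethyl and formyl groups keep the bonds they have.

The product, `CC[C@H:2]1[N:5](C)[N:1]=[N:9][C@@H:3]1C=O`, is a triazoline, with a new ring of five atoms: three nitrogens and two carbons. N5 now bears the methyl group, N1 and C2, all by single bonds. The formal charges on N1 and N9 are gone, and a double bond joins these two atoms in the ring. C2 now bears N5 beside its ethyl group and hydrogen, C3 bears N9 beside its formyl group and hydrogen, and both carbons are stereocentres as drawn.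

Both barriers count from the separated molecules, at B3LYP-D3(BJ)/def2-SVP, with geometries and harmonic frequencies of that level, as ideal gases at 298.15 K and 1 atm each; in this class two molecules meet at the saddle point. A Gibbs free energy of activation adds to the electronic barrier the changes in zero-point energy, thermal enthalpy and, times minus the temperature, entropy. 10.6 kcal/mol in electronic energy, 24.3 kcal/mol in free energy: a correction of +13.7 kcal/mol. Two molecules become one unit at the saddle point, so free motion turns into vibration: the entropy term alone comes to +13.0 kcal/mol. 470 reactions of the class are counted: their median correction is +13.9 kcal/mol, and four of five run from +12.9 kcal/mol to +15.1 kcal/mol; here it lies inside that range. Among these reactions a correction of +13.9 kcal/mol brought the electronic barrier to the one in free energy, within a margin of 1.2 kcal/mol, in at least four cases in five. For this reaction the sum is 24.5 kcal/mol, the computed barrier 24.3 kcal/mol: a gap of 0.2 kcal/mol, inside the margin.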